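Two ethers differ at one place: `[CH2:7]=[C:3](C)[O:9][CH2:8][C:1]#[C:2]CC(=O)OC` and `[CH2:7]=[C:3](C)[O:9][CH2:8][C:1]#[C:2]c1ccc(C(C)=O)cc1`. Each has a methylene end, C7, double-bonded to C3, which also carries a methyl group and O9. O9 is joined to the methylene carbon C8, and C8 is joined to the alkyne carbon C1, which is triple-bonded to C2. The group that varies sits on C2. It is a (methoxycarbonyl)methyl group in one member, with a methylene carbon between C2 and the ester group. It is a 4-acetylphenyl group in the other, with the ring bonded directly to C2.

The step is drawn as `COC(=O)C[C:2]#[C:1][CH2:8][O:9][C:3](C)=[CH2:7]>>COC(=O)C[C:2]([CH2:7][C:3](C)=[O:9])=[C:1]=[CH2:8]`. C7-C2 forms and O9-C8 breaks in the same step, and C2, the atom that carries the varied group, is one end of the new bond. C3-O9 rises to a double bond, and C7-C3 drops to a single bond. At the transition state the reacting atoms form a ring of six atoms.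

What should the group on C2 do to the barrier? The forecaster reasoned that the methylene linker would insulate the ester group from the reacting atoms. It reasoned that the ring of the other member would conjugate with the developing C1-C2 double bond. The forecaster argued that this should stabilise the transition state beyond the reactant. The forecaster reasoned, mistakenly, that the para acetyl group should make C2 a better acceptor for C7; such a group makes the far alkyne carbon, C1, the electrophilic one. The forecaster expected the 4-acetylphenyl member to have the lower barrier and guessed how wide the gap would be.

The setting, unless another is named: electronic energy, ωB97M-V/def2-TZVP//B3LYP-D3(BJ)/def2-SVP, the gas phase, with a barrier measured from the reactant at its lowest located minimum. The blind forecast that the 4-acetylphenyl member would have the lower barrier does not hold: the barrier in electronic energy above the reactant at its lowest located minimum at ωB97M-V/def2-TZVP//B3LYP-D3(BJ)/def2-SVP in the gas phase for the (methoxycarbonyl)methyl member, 30.1 kcal/mol, is lower than that for the 4-acetylphenyl member, 33.0 kcal/mol. On the size of the gap, the blind forecast of 2.0 kcal/mol for the gap by which the 4-acetylphenyl member would lie below the other, both barriers taken in electronic energy above the reactant at its lowest located minimum at ωB97M-V/def2-TZVP//B3LYP-D3(BJ)/def2-SVP in the gas phase, came out 4.9 kcal/mol too large.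

How do the two barriers stand in the calculation? There, the barrier in electronic energy above the reactant at its lowest located minimum at ωB97M-V/def2-TZVP//B3LYP-D3(BJ)/def2-SVP in the gas phase of the 4-acetylphenyl member lies 2.9 kcal/mol above that of the (methoxycarbonyl)methyl member.

What happens at the transition states? The varied group stands on C2. The bond to ask about now is C7-C2. C7-C2 at the transition state of the 4-acetylphenyl member, 2.19 Å, is longer than that bond at the transition state of the (methoxycarbonyl)methyl member, 2.10 Å. Bond orders are Wiberg bond orders in the IAO basis, at B3LYP-D3(BJ)/def2-SVP. By that measure, the share of its change in bond order that C7-C2 has made at the transition state of the (methoxycarbonyl)methyl member, 40%, and that at the transition state of the 4-acetylphenyl member, 35%, are about the same.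

Now the breaking bond, at the other side of the ring. O9-C8 at the transition state of the (methoxycarbonyl)methyl member, 1.72 Å, is shorter than that bond at the transition state of the 4-acetylphenyl member, 1.80 Å. For the same bond, the share of its change in bond order that O9-C8 has made at the transition state of the (methoxycarbonyl)methyl member, 38%, is smaller than that at the transition state of the 4-acetylphenyl member, 46%.

How evenly do the bonds change, and where on the path does each saddle point stand? C7-C2 and O9-C8 are about equally far along at the transition state of the (methoxycarbonyl)methyl member. The transition state of the (methoxycarbonyl)methyl member is early, and the transition state of the 4-acetylphenyl member is central.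

Where does the step end? The products are `[CH2:8]=[C:1]=[C:2]([CH2:7][C:3](C)=[O:9])CC(=O)OC` and `[CH2:8]=[C:1]=[C:2]([CH2:7][C:3](C)=[O:9])c1ccc(C(C)=O)cc1`, each with a ketone at C3 and an allene running through C2, C1 and C8. For these two, the reaction energy in electronic energy between the reactant and the product, each at its lowest located minimum at ωB97M-V/def2-TZVP//B3LYP-D3(BJ)/def2-SVP in the gas phase for the 4-acetylphenyl member, -23.7 kcal/mol, is higher than that for the (methoxycarbonyl)methyl member, -26.0 kcal/mol.

A second pair of barriers comes from the level of the geometries: the barrier in electronic energy above the reactant at its lowest located minimum at B3LYP-D3(BJ)/def2-SVP in the gas phase for the (methoxycarbonyl)methyl member, 25.3 kcal/mol, is lower than that for the 4-acetylphenyl member, 28.4 kcal/mol.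

Does the length of the forming bond go along with the barrier here?

In this pair the lower barrier in electronic energy above the reactant at its lowest located minimum at ωB97M-V/def2-TZVP//B3LYP-D3(BJ)/def2-SVP in the gas phase goes with the shorter C7-C2 distance at the transition state.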